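`CC(N)[NH:8][C:5](=O)[CH:3]=O`

Bonds to keep straight for this pair: C3-H8 forms, N8-H8 breaks, C5-C3 breaks. In the reactant H8 sits on the amide nitrogen N8, N8 is bonded to the carbonyl carbon C5, and C5 carries the aldehyde carbon C3. In the products the former H8 is on C3, which gives formaldehyde, and what remains is an isocyanate in which N8-C5 rises to a double bond. The four reacting atoms H8, N8, C5 and C3 form a ring of four atoms at the transition state.

Written out for the member I bring in at the top: `CC(N)[NH:8][C:5](=O)[CH:3]=O>>CC(N)[N:8]=[C:5]=O.O=[CH2:3]`. Its reactant is `CC(N)[NH:8][C:5](=O)[CH:3]=O`. The other reactant is `O=[CH:3][C:5](=O)[NH:8]C(O)O`. The one thing changed is the group on N8: 1-aminoethyl in one, dihydroxymethyl in the other. That places the change directly on an atom that gives up a bond, the one to H8. C5 is one bond further off, C3 two.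

Questions to myself. What does the swap on N8 do to the barrier? Does it show up in the bonds at the saddle point, or in the charge on N8? Where does each reaction finish in energy?

Conventions for the energies: unless something else is named, an energy here is an electronic energy at B3LYP-D3/TZVP in the gas phase, and a barrier is counted from the reactant as the data set optimised it on its own. The energies are the RGD1 data set's own, at B3LYP-D3/TZVP; the set assigned each saddle point to its reaction with a trained classifier and reports no path followed from any of them at a DFT level; bond orders and charges are ours, at B3LYP-D3(BJ)/def2-SVP on the data set's geometries.

Now the barrier: going from the dihydroxymethyl member to the 1-aminoethyl member lowers the barrier in electronic energy at B3LYP-D3/TZVP in the gas phase (above the reactant as the data set optimised it on its own) by 4.6 kcal/mol, from 91.0 kcal/mol to 86.4 kcal/mol.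

Next the two saddle points, side by side. For the meaning of the quantities, the bond orders are of Wiberg's kind, in the IAO basis and the charges are IAO charges, at B3LYP-D3(BJ)/def2-SVP on the data set's geometries. The group stands on N8. The bond to ask about at the top of the list is N8-H8, then the bond that takes up H8, C3-H8, then C5-C3. For all three, and for three of the ring charges: the two members are about the same in the share of its change in bond order that C3-H8 has made, the share of its change in bond order that N8-H8 has made, the share of its change in bond order that C5-C3 has made, the charge on H8, the charge on C5 and the charge on C3, all at the transition state.

Within each member, which of the two bonds at C3 has changed by the greater share? For the 1-aminoethyl case, at the transition state of the 1-aminoethyl member, C5-C3 is further along than C3-H8. For the dihydroxymethyl case, at the transition state of the dihydroxymethyl member, C5-C3 is further along than C3-H8.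

The remaining ring atom is N8, the one that bears the varied group. The population analysis finds a charge of -0.41 e on N8 at the transition state of the 1-aminoethyl member and a charge of -0.43 e on N8 at the transition state of the dihydroxymethyl member.

On the position of the saddle point between the two sides: the transition state is central in both members.

Finally the energy of the product side: the reaction energy in electronic energy at B3LYP-D3/TZVP in the gas phase (between the molecules of the two sides, each as the data set optimised it on its own) for the dihydroxymethyl member, 23.2 kcal/mol, is higher than that for the 1-aminoethyl member, 19.2 kcal/mol.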